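What can be known before any energy is named? Start with the ring of `O=[S:2]1(=O)[CH2:8][CH:3]=[CH:7][C@@H:9]1c1ccc(C(F)(F)F)cc1`, which has five atoms: S2, C8, C3, C7 and C9. S2 carries two oxygens. On one side of S2 stands C8, a methylene carbon with no substituent. On the other side stands C9, which carries one hydrogen and a benzene ring, and that ring has a trifluoromethyl group at the position opposite C9. C3 and C7, joined by the double bond of the ring, carry hydrogen alone. The reaction as drawn is `O=[S:2]1(=O)[CH2:8][CH:3]=[CH:7][C@@H:9]1c1ccc(C(F)(F)F)cc1>>O=[S:2]=O.FC(F)(F)c1ccc(/[CH:9]=[CH:7]\[CH:3]=[CH2:8])cc1`. As drawn, from left to right, this step is a cheletropic loss of sulfur dioxide from a 3-sulfolene to a diene. Read from the two sides, C8-S2 and C9-S2 break, C8-C3 and C7-C9 each rise to a double bond, and C3-C7 drops to a single bond.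

Two things have to be asked. How high is the barrier of this step, and what is its reaction energy? And how far do those two numbers differ from one level of theory to another? The saddle point and the minima on both sides were optimised at B3LYP-D3(BJ)/def2-SVP, and each further level here is a single point on those structures. Unless something else is named, an energy here is an electronic energy at B3LYP-D3(BJ)/def2-SVP in the gas phase, and a barrier is counted from the reactant at its lowest located minimum. The calculation assigns this step a 19.4 kcal/mol barrier in electronic energy above the reactant at its lowest located minimum at B3LYP-D3(BJ)/def2-SVP in the gas phase. Between its two sides lies a 6.1 kcal/mol reaction energy in electronic energy between the separate, relaxed molecules of the two sides at B3LYP-D3(BJ)/def2-SVP in the gas phase.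

A sceptic changes one thing at a time. What happens if the functional stays and the basis set changes? This step now carries a 24.7 kcal/mol barrier in electronic energy above the reactant at its lowest located minimum at B3LYP-D3(BJ)/def2-TZVP//B3LYP-D3(BJ)/def2-SVP in the gas phase. For the two sides there is a 9.9 kcal/mol reaction energy in electronic energy between the separate, relaxed molecules of the two sides at B3LYP-D3(BJ)/def2-TZVP//B3LYP-D3(BJ)/def2-SVP in the gas phase. Set against B3LYP-D3(BJ)/def2-SVP, B3LYP-D3(BJ)/def2-TZVP//B3LYP-D3(BJ)/def2-SVP raises the barrier, counted from the reactant at its lowest located minimum, by 5.2 kcal/mol, both in electronic energy in the gas phase.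

Now keep that basis set and change the functional: what then? The answer for the saddle point is a 32.5 kcal/mol barrier in electronic energy above the reactant at its lowest located minimum at PBE0-D3(BJ)/def2-TZVP//B3LYP-D3(BJ)/def2-SVP in the gas phase. The two sides are separated by a 21.7 kcal/mol reaction energy in electronic energy between the separate, relaxed molecules of the two sides at PBE0-D3(BJ)/def2-TZVP//B3LYP-D3(BJ)/def2-SVP in the gas phase. Set against B3LYP-D3(BJ)/def2-SVP, PBE0-D3(BJ)/def2-TZVP//B3LYP-D3(BJ)/def2-SVP raises the barrier, counted from the reactant at its lowest located minimum, by 13.1 kcal/mol, both in electronic energy in the gas phase.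

One functional remains, and it comes with three basis sets, so three more questions are open. What does the first of them give? The saddle point stands at a 28.8 kcal/mol barrier in electronic energy above the reactant at its lowest located minimum at ωB97X-D/def2-SVP//B3LYP-D3(BJ)/def2-SVP in the gas phase, and the two sides show a 10.4 kcal/mol reaction energy in electronic energy between the separate, relaxed molecules of the two sides at ωB97X-D/def2-SVP//B3LYP-D3(BJ)/def2-SVP in the gas phase. Set against B3LYP-D3(BJ)/def2-SVP, ωB97X-D/def2-SVP//B3LYP-D3(BJ)/def2-SVP raises the barrier, counted from the reactant at its lowest located minimum, by 9.3 kcal/mol, both in electronic energy in the gas phase.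

And the second basis set? Here the step has a 30.1 kcal/mol barrier in electronic energy above the reactant at its lowest located minimum at ωB97X-D/6-311+G(d,p)//B3LYP-D3(BJ)/def2-SVP in the gas phase, with a 10.2 kcal/mol reaction energy in electronic energy between the separate, relaxed molecules of the two sides at ωB97X-D/6-311+G(d,p)//B3LYP-D3(BJ)/def2-SVP in the gas phase. Set against B3LYP-D3(BJ)/def2-SVP, ωB97X-D/6-311+G(d,p)//B3LYP-D3(BJ)/def2-SVP raises the barrier, counted from the reactant at its lowest located minimum, by 10.7 kcal/mol, both in electronic energy in the gas phase.

What of the third? The step has a 34.3 kcal/mol barrier in electronic energy above the reactant at its lowest located minimum at ωB97X-D/def2-TZVP//B3LYP-D3(BJ)/def2-SVP in the gas phase, with a 14.4 kcal/mol reaction energy in electronic energy between the separate, relaxed molecules of the two sides at ωB97X-D/def2-TZVP//B3LYP-D3(BJ)/def2-SVP in the gas phase. Set against B3LYP-D3(BJ)/def2-SVP, ωB97X-D/def2-TZVP//B3LYP-D3(BJ)/def2-SVP raises the barrier, counted from the reactant at its lowest located minimum, by 14.9 kcal/mol, both in electronic energy in the gas phase.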